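The forecaster thought of a ring at its first sight of the structures. The drawing is `C=[CH:6][C:1](=O)[O:5][CH:7](O)[OH:2]>>O[CH:7]=[O:2].O=[C:1]=[O:5].C=[CH2:6]`. On the left stands one molecule, and on the right stand three small ones: `[O:2]=[CH:7]O`, `O=[C:1]=[O:5]` and `C=[CH2:6]`. Read the left side atom by atom. C7 carries three oxygens: O2 with its hydrogen H2, a second hydroxyl oxygen, and the ester oxygen O5. O5 is joined to the carbonyl carbon C1, and C1 is joined to the vinyl carbon C6. C6-H2 forms, while O2-H2, C7-O5 and C1-C6 break. C7-O2 rises to a double bond, and C1-O5 rises to a double bond. At the transition state the reacting atoms H2, O2, C7, O5, C1 and C6 form a ring of six atoms.

The forecaster pictured one cyclic flow of electrons, with the hydrogen carried across the ring as the two heavy-atom single bonds gave way. It reasoned that a hydrogen shuttle of this kind should cost less than simple homolysis. It reasoned that three stable small molecules should make the step strongly exothermic, and that this should pull the transition state toward the reactant side. The forecaster thought that breaking two strong single bonds at once would keep it from being truly early. The forecaster concluded that the transition state would be central. It reasoned that the second hydroxyl on C7 would support positive character there as C7-O5 lengthened. The forecaster expected C1-C6 to stretch considerably, since the driving force should come largely from forming carbon dioxide. It expected C7-O5 to stretch a little less than C1-C6.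

A synthetic chemist wants the height of the climb ahead of anything else, so that comes now. Energies are given in electronic energy at ωB97M-V/def2-TZVP//B3LYP-D3(BJ)/def2-SVP in the gas phase, unless something else is named, and a barrier is counted from the minimum at the reactant end of the path. Keeping the structures of the saddle point and of the minima on both sides as B3LYP-D3(BJ)/def2-SVP gave them, the barrier in electronic energy above the minimum at the reactant end of the path in the gas phase is 41.0 kcal/mol at B3LYP-D3(BJ)/def2-SVP, 49.8 kcal/mol at M06-2X/def2-TZVP and 47.3 kcal/mol at ωB97M-V/def2-TZVP. The blind forecast of 39.0 kcal/mol for the barrier in electronic energy above the minimum at the reactant end of the path at ωB97M-V/def2-TZVP//B3LYP-D3(BJ)/def2-SVP in the gas phase came out 8.3 kcal/mol too low. The step as a whole closes with a reaction energy in electronic energy between the minima at the two ends of the path at ωB97M-V/def2-TZVP//B3LYP-D3(BJ)/def2-SVP in the gas phase that comes to -16.8 kcal/mol.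

Next comes the geometry of the saddle point, one breaking bond at a time. The reactant has C7-O5 measuring 1.44 Å at the reactant end of the path, and the saddle point has C7-O5 measuring 2.11 Å at the transition state. The forecast of 1.90 Å for C7-O5 came out 0.21 Å too short. The other heavy-atom bond on the way out is the one that frees the vinyl fragment. The reactant has C1-C6 measuring 1.49 Å at the reactant end of the path, and the saddle point has C1-C6 measuring 1.67 Å at the transition state. The forecast of 2.10 Å for C1-C6 came out 0.43 Å too long.

The hydrogen is the remaining traveller. At the saddle point it stands between its two partners, with O2-H2 measuring 1.27 Å and C6-H2 measuring 1.33 Å. For scale, the path starts with O2-H2 measuring 0.97 Å at the reactant end of the path and ends with C6-H2 measuring 1.09 Å at the product end of the path.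

Distances give only part of the story, and electron counts give the rest. For what follows, by bond order is meant the Wiberg bond order in the IAO basis, by charge the IAO charge, at B3LYP-D3(BJ)/def2-SVP. The two carbon-oxygen links headed for double bonds carry a bond order of 1.46 for C7-O2 at the transition state and a bond order of 1.45 for C1-O5. The hydrogen in transit shows a bond order of 0.43 for C6-H2 and a bond order of 0.37 for O2-H2. Among the breaking bonds, the bond order of C1-C6 at the transition state, 0.70, is larger than that of C7-O5, 0.23. On the oxygen side of the ring, the bond order of C7-O5 at the transition state, 0.23, is smaller than that of O2-H2, 0.37.

The oxygen leaving C7 is one good place to look at charge. Compare O5 with a charge of -0.40 e at the reactant end of the path with O5 with a charge of -0.53 e at the transition state. For the vinyl carbon, set C6 with a charge of -0.19 e at the reactant end of the path beside C6 with a charge of -0.30 e at the transition state.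

That leaves the question of how far each bond has travelled on the way from one end of the path to the other. Of the two heavy-atom bonds, C7-O5 has made 74% of its change in bond order, and C1-C6 has made 31% of its change in bond order. C7-O5 is further along than C1-C6 at the transition state. For the hydrogen, O2-H2 has made 55% of its change in bond order at the transition state, and C6-H2 has made 45% of its change in bond order. Along the path the bonds change in one stage. The four forming and breaking bonds have made 51% of their change in bond order on average at the transition state. The blind forecast that the transition state would be central holds: this is a central transition state.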